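Which groups sit on the atoms that change here? Read them off the drawing: `COC(=O)[C:5]1=[C:9](C2OCCO2)[N:4](C)[C:1](=[O:7])[C:2]1=O>>COC(=O)[C:5](/[C:9](C1OCCO1)=[N:4]/C)=[C:2]=O.[C-:1]#[O+:7]`. The step drawn here, read from left to right, is a loss of carbon monoxide from a pyrrole-2,3-dione to an imidoylketene.

The reactant is built on a five-membered ring of C1, C2, C5, C9 and N4. What does N4 carry? A methyl group, and its two ring partners are C1 and C9. C1 is a carbonyl carbon with O7 as its oxygen, and C2, bound to C1, is a second carbonyl carbon. And the other side of the ring? C5 and C9 share a carbon-carbon double bond. C5 bears a methyl ester group, while C9 bears a cyclic acetal, a further five-membered ring with two oxygens, attached through the carbon that holds both of them.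

Which bonds break? Two of them: N4-C1 and C1-C2. The ring is open in the product, and C1 departs with O7 as carbon monoxide. C1-O7, drawn double in the reactant, is drawn triple in that product. What happens at the atoms that remain? N4-C9 rises to a double bond, and this makes an imine of N4 and C9. C5-C9 drops to a single bond. C2-C5 rises to a double bond, and C2 now has a double bond on each side, one to C5 and one to its oxygen: that is the ketene.

Every barrier here is an electronic energy at B3LYP-D3(BJ)/def2-SVP; the structures are the gas-phase ones throughout, and a solvent model is laid on them in single-point calculations; each barrier stands above the reactant at its lowest located minimum. This step's barrier is 48.0 kcal/mol in the gas phase and 53.3 kcal/mol in a conductor-like polarizable continuum model of acetonitrile; the shift with the change of medium is +5.3 kcal/mol. Looking at all 245 counted steps of this class, a median shift of +5.1 kcal/mol is found, and a span of +4.0 kcal/mol to +6.0 kcal/mol for eight of ten; this step, itself counted, lies within that span. If a further step of this class is in question, add 5.1 kcal/mol to the value in the gas phase, and the result estimates that step's barrier in the conductor-like model of acetonitrile, in most cases within 1.1 kcal/mol, the farthest that the span runs from its median; the margin speaks of the shift alone and leaves open whether the continuum model is right. On the present step 48.0 kcal/mol plus 5.1 kcal/mol comes out at 53.1 kcal/mol, while the conductor-like model of acetonitrile gives 53.3 kcal/mol, and that leaves 0.2 kcal/mol, inside the margin; had nothing been added, 5.3 kcal/mol would lie between the two.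

How often such an estimate holds was counted on some computed cases of the class; for further cases it may hold less often.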